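The question is what the step `N#C[C:3]1=[CH:6]CC[CH:7]=[CH:9]1.O=C[CH:8]=[CH2:1]>>N#C[C:3]1=[CH:9][C@H:7]2CC[C@@H:6]1[CH2:1][C@H:8]2C=O` makes of its two molecules, and where this step stands among the steps of its class. A cyano group sits on C3, the ring neighbour of the reacting atom C6, and a formyl group sits on the reacting atom C8. The step drawn here, read from left to right, is a Diels-Alder reaction. The first molecule on the left is a six-membered carbon ring with the double bonds C6-C3 and C9-C7, linked through the single bond C3-C9, and two methylene groups complete the ring between C6 and C7. The second is an aldehyde of three carbons: its formyl carbon is attached to C8, and C8 carries a double bond to the methylene end C1. The right side holds one bicyclic molecule. The new bonds are C6-C1 and C7-C8. C6-C3 drops to a single bond, C9-C7 drops to a single bond, C1-C8 drops to a single bond, and C3-C9 rises to a double bond. C6, C3, C9, C7, C8 and C1 make up a new six-membered ring. C6 and C7 are the bridgeheads, and the three bridges between them run through C3 and C9, through C1 and C8, and through the two methylene groups. Three stereocentres are drawn in the product, at C6, C7 and C8. A reaction energy is the difference between the separate, relaxed molecules of the two sides; only the level of the energy changes: the geometries are those of B3LYP-D3(BJ)/def2-SVP; all energies are electronic energies in the gas phase. This step's reaction energy reads -35.1 kcal/mol at M06-2X/def2-TZVP and -37.9 kcal/mol at ωB97M-V/def2-TZVP: the reaction energy shifts by -2.8 kcal/mol. Among the 4,069 steps counted for this class, shifts run from -4.1 kcal/mol to -1.8 kcal/mol in eight cases of ten, with a median of -2.7 kcal/mol; this step, one of those counted, lies inside that span. For a further step in this class, the estimate of the reaction energy at ωB97M-V/def2-TZVP is the value at M06-2X/def2-TZVP less 2.7 kcal/mol; the margin is 1.4 kcal/mol, that span's farthest reach from its median; that margin is on the change of level alone. Applied to this step, the rule turns -35.1 kcal/mol into -37.8 kcal/mol (less 2.7 kcal/mol); the value computed at ωB97M-V/def2-TZVP is -37.9 kcal/mol; 0.1 kcal/mol apart, inside the margin.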